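`C[C:3](C)=[N+:7]=[N-:1].c1coc([C:5]#[CH:9])n1`

C3-C5 and N1-C9 are the two new bonds to look for in `C[C:3](C)=[N+:7]=[N-:1].c1coc([C:5]#[CH:9])n1>>C[C:3]1(C)[N:7]=[N:1][CH:9]=[C:5]1c1ncco1`. As drawn, from left to right, this step is a 1,3-dipolar cycloaddition of a diazo compound to an alkyne. No pair of bonded atoms on the left side ends up separated on the right. C3-N7 drops to a single bond. C5-C9 goes from a triple bond to a double bond.

The left side has two molecules. In the diazo compound, C3 carries two methyl groups and is double-bonded to N7. N7 bears a formal positive charge, and N1, at the end of the chain, bears a formal negative charge. In the alkyne, C9 carries a hydrogen and C5 is attached to an oxazole ring, at the ring carbon between the oxygen and the nitrogen.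

The right side is one neutral molecule with a new ring of five atoms: C3, N7, N1, C9 and C5. C3 bears the two methyl groups and no hydrogen, and its ring neighbours are N7 and C5. N7 and N1 carry no formal charge and are joined by a double bond. C9 bears a hydrogen, and C5 bears the oxazole ring.

Reaction energies are differences between the separate, relaxed molecules of the two sides; the geometries come from B3LYP-D3(BJ)/def2-SVP and stay the same at both levels; the energies are electronic, in the gas phase. From M06-2X/def2-TZVP to ωB97M-V/def2-TZVP this step's reaction energy goes from -61.8 kcal/mol to -66.4 kcal/mol: a shift of -4.6 kcal/mol. For this class (479 counted steps), the shift has a median of -5.3 kcal/mol, eight of ten from -6.2 kcal/mol to -4.4 kcal/mol; among those counted, this step lies inside that span. Given a further step of the class, the class's rule gives its reaction energy at ωB97M-V/def2-TZVP as the one at M06-2X/def2-TZVP less 5.3 kcal/mol; the margin is 0.9 kcal/mol (how far the span above reaches from its median); such a margin covers the move from one level to the other and says nothing of the error left at the second. On this step: -61.8 kcal/mol less 5.3 kcal/mol gives -67.1 kcal/mol; the value computed at ωB97M-V/def2-TZVP is -66.4 kcal/mol, a gap of 0.7 kcal/mol, inside the margin.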